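As drawn, `C[N:9]=[N+:5]=[N-:7].CN(C)C(=O)[CH:3]=[C:8](C)C>>CN(C)C(=O)[C@@H:3]1[N:9](C)[N:5]=[N:7][C:8]1(C)C` carries a dimethylamide group and a hydrogen on C3 and two methyl groups on C8, while a methyl group sits on N9 of the azide and N7 is its terminal atom. As drawn, from left to right, this step is a 1,3-dipolar cycloaddition of an azide to an alkene. N9-C3 and N7-C8 are the two new bonds, and they close the five-membered ring of `CN(C)C(=O)[C@@H:3]1[N:9](C)[N:5]=[N:7][C:8]1(C)C`. C3-C8 drops to a single bond, and so does N9-N5.

The forecaster reasoned that the amide group would draw density from the double bond. It reasoned that N9 on C3 would work against the electronic match of the partners. The forecaster expected no strong orbital preference at the transition state. It judged trisubstituted alkenes to be sluggish partners for azides, and it expected both forming bonds to be fairly advanced at the saddle point. The forecaster reasoned that the new sigma bonds would make the step clearly downhill. It expected the substituents of the new ring to reduce that gain.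

For all that follows, unless something else is named, barriers are counted from the separated molecules and given in electronic energy, in the gas phase, at ωB97M-V/def2-TZVP//B3LYP-D3(BJ)/def2-SVP. The calculation finds a barrier that comes to 19.3 kcal/mol in electronic energy above the separated molecules at ωB97M-V/def2-TZVP//B3LYP-D3(BJ)/def2-SVP in the gas phase. The blind forecast of 25.0 kcal/mol for the barrier in electronic energy above the separated molecules at ωB97M-V/def2-TZVP//B3LYP-D3(BJ)/def2-SVP in the gas phase came out 5.7 kcal/mol too high. Zero-point energy enters next, with a barrier that comes to 20.7 kcal/mol in electronic energy with zero-point energy above the separated molecules at ωB97M-V/def2-TZVP//B3LYP-D3(BJ)/def2-SVP in the gas phase. Enthalpy comes with a barrier that comes to 19.9 kcal/mol in enthalpy above the separated molecules at ωB97M-V/def2-TZVP//B3LYP-D3(BJ)/def2-SVP in the gas phase. Passing to free energy yields a barrier that comes to 34.1 kcal/mol in free energy (harmonic, 1 atm) above the separated molecules at ωB97M-V/def2-TZVP//B3LYP-D3(BJ)/def2-SVP in the gas phase. The treatment of low modes after Grimme places the entropy of each vibration between that of a harmonic oscillator and that of a free rotor, closer to the rotor the softer the vibration, and it leaves zero-point energy and enthalpy harmonic. That treatment gives a barrier that comes to 34.5 kcal/mol in free energy (low modes after Grimme, 1 atm) above the separated molecules at ωB97M-V/def2-TZVP//B3LYP-D3(BJ)/def2-SVP in the gas phase. Changing the standard state brings a barrier that comes to 32.2 kcal/mol in free energy (harmonic, 1 M) above the separated molecules at ωB97M-V/def2-TZVP//B3LYP-D3(BJ)/def2-SVP in the gas phase, and beside it stands a barrier that comes to 32.6 kcal/mol in free energy (low modes after Grimme, 1 M) above the separated molecules at ωB97M-V/def2-TZVP//B3LYP-D3(BJ)/def2-SVP in the gas phase.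

The count can also start from the complex that the two molecules form. From that zero, the calculation has a barrier that comes to 26.0 kcal/mol in electronic energy above the complex of the two partners at ωB97M-V/def2-TZVP//B3LYP-D3(BJ)/def2-SVP in the gas phase. The same zero yields a barrier that comes to 27.6 kcal/mol in free energy (low modes after Grimme, 1 M) above the complex of the two partners at ωB97M-V/def2-TZVP//B3LYP-D3(BJ)/def2-SVP in the gas phase. Counted from the complex of the two partners the barrier in electronic energy at B3LYP-D3(BJ)/def2-SVP in the gas phase is 9.7 kcal/mol higher than counted from the separated molecules. The depth of the complex is no sharp number here: in a double-zeta basis close partners borrow each other's basis functions, and that lowers both the complex and the transition state by a few kcal/mol against the separated molecules.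

The step then arrives at its product. The path has a reaction energy that comes to -24.3 kcal/mol in electronic energy between the minima at the two ends of the path at ωB97M-V/def2-TZVP//B3LYP-D3(BJ)/def2-SVP in the gas phase. It also shows a reaction energy that comes to -17.6 kcal/mol in electronic energy between the minima at the two ends of the path at B3LYP-D3(BJ)/def2-SVP in the gas phase. The two sides have a reaction energy that comes to -31.0 kcal/mol in electronic energy between the separate, relaxed molecules of the two sides at ωB97M-V/def2-TZVP//B3LYP-D3(BJ)/def2-SVP in the gas phase. The blind forecast of -24.0 kcal/mol for the reaction energy in electronic energy between the separate, relaxed molecules of the two sides at ωB97M-V/def2-TZVP//B3LYP-D3(BJ)/def2-SVP in the gas phase came out 7.0 kcal/mol too high.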